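In `C[C:6]#[CH:9].c1ccc2c(c1)O[B:8]([Cl:2])O2>>C/[C:6](=[CH:9]/[B:8]1Oc2ccccc2O1)[Cl:2]`, C9-B8 and C6-Cl2 form and B8-Cl2 breaks. C9 is the alkyne end carrying the hydrogen, C6 is the end carrying the methyl group, and B8 starts out bonded to chlorine and two oxygens. C9-C6 is drawn triple in `C#CC` and double in `C/C(Cl)=C/B1Oc2ccccc2O1`. The five-membered ring of boron, two oxygens and two benzene carbons is drawn the same on both sides. As drawn, from left to right, this step is a haloboration of an alkyne, boron and the halogen adding to one side over four centres.

I want one number to plan with, and one saddle point offers several. How high is the climb? Which kind of energy is being quoted when somebody names it? How far does the figure move with the method, and with the surroundings? Where does the step end?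

I start from the setting, unless another is named: electronic energy, ωB97M-V/def2-TZVP//B3LYP-D3(BJ)/def2-SVP, the gas phase, with a barrier measured from the separated molecules. On that footing, the climb to the saddle point comes to a 26.2 kcal/mol barrier above the separated molecules, in electronic energy at ωB97M-V/def2-TZVP//B3LYP-D3(BJ)/def2-SVP in the gas phase.

Now the kinds of energy, one at a time. The zero-point term comes in first, and the calculation has a 26.4 kcal/mol barrier above the separated molecules, in electronic energy with zero-point energy at ωB97M-V/def2-TZVP//B3LYP-D3(BJ)/def2-SVP in the gas phase. The enthalpy of activation is the heat needed at constant pressure to bring the reactants up to the saddle point, with zero-point and thermal motion counted in. For that quantity the figure is a 25.9 kcal/mol barrier above the separated molecules, in enthalpy at ωB97M-V/def2-TZVP//B3LYP-D3(BJ)/def2-SVP in the gas phase. Free energy comes next, and the harmonic treatment yields a 37.3 kcal/mol barrier above the separated molecules, in free energy (harmonic, 1 atm) at ωB97M-V/def2-TZVP//B3LYP-D3(BJ)/def2-SVP in the gas phase. A different handling of the low modes brings a 37.9 kcal/mol barrier above the separated molecules, in free energy (low modes after Grimme, 1 atm) at ωB97M-V/def2-TZVP//B3LYP-D3(BJ)/def2-SVP in the gas phase. Changing the standard state then brings a 36.0 kcal/mol barrier above the separated molecules, in free energy (low modes after Grimme, 1 M) at ωB97M-V/def2-TZVP//B3LYP-D3(BJ)/def2-SVP in the gas phase. The harmonic counterpart at that standard state is a 35.4 kcal/mol barrier above the separated molecules, in free energy (harmonic, 1 M) at ωB97M-V/def2-TZVP//B3LYP-D3(BJ)/def2-SVP in the gas phase.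

Now keep the geometries as they are and change only the method behind the energy. Side by side, on the geometries optimised at B3LYP-D3(BJ)/def2-SVP, the saddle point's and those of the minima on both sides, the barrier in electronic energy above the separated molecules in the gas phase comes to 20.7 kcal/mol at B3LYP-D3(BJ)/def2-SVP, 26.0 kcal/mol at B3LYP/6-31G(d), 28.1 kcal/mol at M06-2X/6-311+G(d,p), 21.3 kcal/mol at PBE0-D3(BJ)/def2-TZVP and 26.2 kcal/mol at ωB97M-V/def2-TZVP. Set against the method that made the geometries, from B3LYP-D3(BJ)/def2-SVP to B3LYP/6-31G(d)//B3LYP-D3(BJ)/def2-SVP the barrier, counted from the separated molecules, rises by 5.3 kcal/mol; both barriers are in electronic energy in the gas phase. Next, from B3LYP-D3(BJ)/def2-SVP to M06-2X/6-311+G(d,p)//B3LYP-D3(BJ)/def2-SVP the barrier, counted from the separated molecules, rises by 7.4 kcal/mol; both barriers are in electronic energy in the gas phase. Then, from B3LYP-D3(BJ)/def2-SVP to PBE0-D3(BJ)/def2-TZVP//B3LYP-D3(BJ)/def2-SVP the barrier, counted from the separated molecules, moves by 0.6 kcal/mol: the two values count as about the same; both barriers are in electronic energy in the gas phase.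

Last come the surroundings: the calculation has two solvents, each in two continuum models. For the first solvent, the barrier, counted from the separated molecules, falls by 2.4 kcal/mol on the way from the gas phase into a conductor-like polarizable continuum model of toluene, at B3LYP-D3(BJ)/def2-SVP, in electronic energy. With its other model, the barrier, counted from the separated molecules, falls by 2.4 kcal/mol on the way from the gas phase into the SMD (solvation model based on density) continuum model of toluene, at B3LYP-D3(BJ)/def2-SVP, in electronic energy. For the second solvent, the barrier, counted from the separated molecules, falls by 4.7 kcal/mol on the way from the gas phase into a conductor-like polarizable continuum model of acetonitrile, at B3LYP-D3(BJ)/def2-SVP, in electronic energy. With its other model, the barrier, counted from the separated molecules, falls by 4.9 kcal/mol on the way from the gas phase into the SMD (solvation model based on density) continuum model of acetonitrile, at B3LYP-D3(BJ)/def2-SVP, in electronic energy.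

What remains is where the step leads. The step shows a -16.7 kcal/mol reaction energy between the minima at the two ends of the path, in electronic energy at B3LYP-D3(BJ)/def2-SVP in the gas phase. It also shows a -15.0 kcal/mol reaction energy between the minima at the two ends of the path, in electronic energy at ωB97M-V/def2-TZVP//B3LYP-D3(BJ)/def2-SVP in the gas phase.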